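Which bonds change in the step `CC[O:3][CH:9](C)[CH3:1]>>CC[O+:3]=[C-:9]C.[CH4:1]`, and what barrier does the step have?

C1-H9 has to be made, C9-H9 and C9-C1 have to be broken, and O3-C9 rises to a double bond. The steps of its class are taken from two public data sets and computed anew: those in which the same pattern of bonds between the same elements forms, breaks and changes in order.

The reactant `CC[O:3][CH:9](C)[CH3:1]` is ethyl isopropyl ether, a neutral molecule. O3 is its oxygen atom, and it has two carbon neighbours: the methylene end of the ethyl group and C9. C9 is the carbon of the isopropyl group that bears the oxygen, and it has four substituents: O3, H9, the methyl carbon C1 and a second methyl group that carries no label. H9 is the one hydrogen on C9. C1 has three hydrogens of its own, none of them labelled, and its one bond to a heavy atom is C9-C1. The ethyl group on O3 and the unlabelled methyl group on C9 stay attached as drawn.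

At the saddle point C1, H9 and C9 form a ring of three atoms, and O3-C9 lies outside it.

C1 and H9 end up in methane, `[CH4:1]`, where C1-H9 is the new bond. The other product is `C[C-:9]=[O+:3]CC`, also neutral overall. New in it is the double bond O3-C9, with a formal positive charge on O3 and a formal negative charge on C9, whose one remaining substituent besides O3 is the unlabelled methyl group.

On geometries from B3LYP-D3(BJ)/def2-SVP throughout: electronic energies in the gas phase, with barriers from the minimum at the reactant end of the path. The barrier of this step: 81.9 kcal/mol at B3LYP/def2-SVP; 81.8 kcal/mol at B3LYP-D3(BJ)/def2-SVP; the move, -0.1 kcal/mol. The 223 steps of its class computed alike show -0.3 kcal/mol in the median for that change, eight of ten between -0.6 kcal/mol and +0.2 kcal/mol: this step lies inside that span. A small median move, -0.3 kcal/mol: what counts on a next step of this class computed alike is the allowance, 0.5 kcal/mol around the barrier at B3LYP/def2-SVP with the median added: it held in eight of ten or more of these steps. This step's own sum, 81.6 kcal/mol, misses its barrier at B3LYP-D3(BJ)/def2-SVP by 0.2 kcal/mol: within the allowance; with nothing added the two barriers lie 0.1 kcal/mol apart; this step is itself among the 223 steps counted.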